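`C[C:3](=O)[CH:6](C)[NH:4][NH:2]C`

Question: what does replacing one hydrogen on C6 by a methyl group do to the barrier and to the transition state of this fragmentation?

The single change is the group on C6. The methyl member starts from `C[NH:2][NH:4][CH:6](C)[C:3](C)=O`, the hydrogen member from `C[NH:2][NH:4][CH2:6][C:3](C)=O`. C6 is itself a reacting atom: it carries the acetyl carbon C3 on one side and N4 on the other. In both members C6-C3 breaks, N2-H2 breaks and C3-H2 forms, giving acetaldehyde `CC=O` and a fragment with a formal negative charge on C6, `C[CH-]/[NH+]=N/C` or `[CH2-]/[NH+]=N/C`. The reacting atoms form a ring of five atoms at the transition state. How high is each barrier? Which bond lengths and which charges respond to the change?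

On conventions, unless something else is named, an energy here is an electronic energy at ωB97M-V/def2-TZVP on geometries from B3LYP-D3(BJ)/def2-SVP in the gas phase, and a barrier is counted from the minimum at the reactant end of the path. According to the calculation, going from the hydrogen member to the methyl member lowers the barrier in electronic energy above the minimum at the reactant end of the path at ωB97M-V/def2-TZVP//B3LYP-D3(BJ)/def2-SVP in the gas phase by 2.3 kcal/mol, from 67.2 kcal/mol to 64.9 kcal/mol. As for where the step ends, the reaction energy in electronic energy between the minima at the two ends of the path at ωB97M-V/def2-TZVP//B3LYP-D3(BJ)/def2-SVP in the gas phase for the hydrogen member, 40.2 kcal/mol, and that for the methyl member, 40.4 kcal/mol, are about the same.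

The group stands on C6. The bond to ask about at once is C6-C3, and the optimised structures show that C6-C3 at the transition state of the hydrogen member, 1.84 Å, is shorter than that bond at the transition state of the methyl member, 2.05 Å. Next comes the hydrogen that travels from N2 to C3. For the bond it leaves, N2-H2 at the transition state of the hydrogen member, 1.65 Å, is longer than that bond at the transition state of the methyl member, 1.45 Å. For the bond it makes, C3-H2 at the transition state of the methyl member, 1.29 Å, is longer than that bond at the transition state of the hydrogen member, 1.23 Å.

How far has each bond come? For this, the charges are IAO charges and the bond orders are of Wiberg's kind, in the IAO basis, at B3LYP-D3(BJ)/def2-SVP. In the one case, at the transition state of the hydrogen member, N2-H2 and C3-H2 are about equally far along, and at the transition state of the hydrogen member, C3-H2 is further along than C6-C3. In the other case, C3-H2 and N2-H2 are about equally far along at the transition state of the methyl member. Along the path, the transition state of the hydrogen member is late, while the transition state of the methyl member is central.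

Now the charges on the reacting atoms, starting at the substituted carbon. Computed values show that the charge on C6 at the transition state of the methyl member, -0.06 e, is more positive than that at the transition state of the hydrogen member, -0.21 e. At the acetyl carbon, the charge on C3 at the transition state of the hydrogen member, 0.23 e, and that at the transition state of the methyl member, 0.22 e, are about the same. On the moving hydrogen, the charge on H2 at the transition state of the methyl member, 0.11 e, is more positive than that at the transition state of the hydrogen member, 0.08 e, and on the nitrogen it leaves, the charge on N2 at the transition state of the hydrogen member, -0.19 e, is more positive than that at the transition state of the methyl member, -0.23 e.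

Which distance at the transition state goes with the barrier in this pair?

In this pair the lower barrier in electronic energy above the minimum at the reactant end of the path at ωB97M-V/def2-TZVP//B3LYP-D3(BJ)/def2-SVP in the gas phase goes with the shorter N2-H2 distance at the transition state.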